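Student: In `C[Si](C)(C)O[CH2:4][CH2:3][S@@:5](C)=[O:1]>>C[S:5][OH:1].C[Si](C)(C)O[CH:4]=[CH2:3]`, which bonds are made and broken, and what separates the two sides of this step?

Tutor: Start with the bonds that change. H4-O1 forms, H4-C4 breaks and C3-S5 breaks. The step drawn here, read from left to right, is a sulfoxide syn elimination.

Now take the molecules one at a time. The left side holds a single molecule, `C[S@@:5](=[O:1])[CH2:3][CH2:4]O[Si](C)(C)C`. Its sulfoxide sulfur, S5, carries O1 through a drawn double bond, and it is bonded to C3 at one end of a two-carbon chain. The other end of that chain, C4, bears the trimethylsilyloxy group and two hydrogens, of which H4 is the one that takes part. Read along the drawing and O1, S5, C3, C4 and H4 make an unbroken chain of five atoms, with the new bond joining its two ends.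

The right side holds two molecules. One is methanesulfenic acid, `C[S:5][OH:1]`, in which O1 carries the former H4 and the sulfur-oxygen bond is drawn single. S5 bears a stereo mark on the left side and none here. The other is trimethylsilyl vinyl ether, `C[Si](C)(C)O[CH:4]=[CH2:3]`, in which C4-C3 rises to a double bond. C3 is a methylene end in this molecule, with the trimethylsilyloxy group on C4.

Energies, geometries and harmonic frequencies alike come from B3LYP-D3(BJ)/def2-SVP, gas phase; both reaction energies are differences between the separate, relaxed molecules of the two sides, product side less reactant side; in this class one molecule becomes two. This step's reaction energy: 11.7 kcal/mol in electronic energy, 8.2 kcal/mol with zero-point energy; the correction is -3.5 kcal/mol. Zero-point energy is what vibrations hold even at absolute zero; one molecule ends as two, so some vibrations have turned into free motion, and the product side holds less zero-point energy. Over all 8,144 computed steps in which one molecule becomes two, whatever their class, none larger than 24 non-hydrogen atoms, the correction has a median of -3.8 kcal/mol, and four in five lie between -5.0 kcal/mol and -2.4 kcal/mol; where no class is known, take 3.8 kcal/mol off the electronic reaction energy and keep a margin of 1.4 kcal/mol. For the 93 steps counted in this class alone the correction has a median of -2.9 kcal/mol and spans -3.2 kcal/mol to -2.5 kcal/mol in four cases of five; this step's own correction lies under that range. The reaction energy with zero-point energy of a further step of this class is estimated by its electronic reaction energy less 2.9 kcal/mol, the margin being 0.4 kcal/mol (how far that range reaches from its median); the two margins come from how far the corrections scatter; the error of the level itself is in neither. Here the rule by the count of molecules yields 7.9 kcal/mol and the calculation 8.2 kcal/mol: a gap of 0.3 kcal/mol, inside that rule's margin of 1.4 kcal/mol. By the class's rule the estimate is 11.7 kcal/mol less 2.9 kcal/mol, or 8.8 kcal/mol: a gap of 0.6 kcal/mol to the computed 8.2 kcal/mol, outside that rule's margin of 0.4 kcal/mol; the nearer estimate is the coarser one.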